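In `CO[C:5](C)=[CH2:6].FC(F)(F)[C:8](=[O:3])[O:9][OH:4]>>CO[C@@:5]1(C)[CH2:6][O:4]1.FC(F)(F)[C:8]([OH:3])=[O:9]`, which of the bonds C6-O4, C5-O4, H4-O3, O4-H4 and O4-O9 have to be made and which have to be broken?

As drawn, from left to right, this step is an epoxidation of an alkene by a peracid (the Prilezhaev reaction).

C6-O4, C5-O4 and H4-O3 form. O4-H4 and O4-O9 break.

What are the two molecules on the left? The alkene `[CH2:6]=[C:5](C)OC` has its double bond between C5 and C6. The peracid `[O:3]=[C:8]([O:9][OH:4])C(F)(F)F` is trifluoroperacetic acid: C8 carries a trifluoromethyl group, a double bond to O3 and a single bond to O9, and O9 is joined to O4, which bears H4.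

What stands on the right? The epoxide `CO[C@@:5]1(C)[CH2:6][O:4]1` has a three-membered ring. Its ring atoms are C5, C6 and O4, and C6-C5 drops to a single bond. O4, the oxygen at the end of the peracid's oxygen chain, passes from O9 to the alkene carbons. Beside the epoxide stands trifluoroacetic acid `[O:9]=[C:8]([OH:3])C(F)(F)F`. H4 passes from O4 to O3, C8-O3 drops to a single bond, and O9-C8 rises to a double bond.

What sits at the reacting atoms? C5 carries a methoxy group and a methyl group. C6 carries two hydrogens.

A reaction energy is the difference between the separate, relaxed molecules of the two sides; electronic energies in the gas phase are used throughout; the two levels differ in how the energy is computed, not in the structures: the geometries are those of B3LYP-D3(BJ)/def2-SVP.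

At B3LYP-D3(BJ)/def2-SVP this step's reaction energy is -50.8 kcal/mol; at ωB97M-V/def2-TZVP it is -52.5 kcal/mol: the reaction energy shifts by -1.7 kcal/mol.

Over 503 counted steps of this class, the shift has a median of -2.0 kcal/mol, eight of ten from -2.8 kcal/mol to -1.4 kcal/mol; this step is among those counted and lies inside that span.

For a further step of this class, take 2.0 kcal/mol off its reaction energy at B3LYP-D3(BJ)/def2-SVP to estimate the one at ωB97M-V/def2-TZVP; 0.8 kcal/mol is the margin, that span's farthest reach from its median; the margin is on the shift between the two levels alone, not on how accurate either level is.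

On this step: -50.8 kcal/mol less 2.0 kcal/mol gives -52.8 kcal/mol, against -52.5 kcal/mol at ωB97M-V/def2-TZVP, a gap of 0.3 kcal/mol, inside the margin.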